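I look at the drawn step: `C1C(n2cc(ccc2=O)C(c2[c:8]([O-:5])cc(OC)cc2)=O)CCCC1.[CH2:7](C=C)[Br:1]>>c1c(n(C2CCCCC2)cc(C(=O)c2ccc(OC)c[c:8]2[O:5][CH2:7]C=C)c1)=O.[Br-:1]`. O5 carries the negative charge and is bonded to ring carbon C8. One ring neighbour of C8 bears a carbonyl group. That carbonyl carbon also holds a second ring, whose nitrogen carries a cyclohexyl group. The other ring neighbour of C8 bears only hydrogen, and the ring atom beyond it bears the methoxy group. On the other partner, C7 is a methylene carbon between Br1 and the vinyl group. Nothing else sits on C7. O5-C7 forms. C7-Br1 breaks. The step is a displacement of halide from an alkyl halide by an aryloxide.

Three questions are open now. How high is the saddle point? Which kind of energy do I quote for it? From where do I count it?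

I need an energy, so I fix the terms: counting starts at the separated molecules, with gas-phase electronic energy, except where stated. Both geometries and energies rest on OrbMol v2, a neural network potential.

I take the bare number now. The calculation gives this step a barrier of 3.1 kcal/mol in electronic energy above the separate molecules. A single starting conformer stands behind the barrier.

Next I go to free energy, and that brings in the low modes. The treatment after Grimme gives each vibration an entropy between that of a harmonic oscillator and that of a free rotor, nearer the rotor the softer the vibration, and it leaves zero-point energy and enthalpy harmonic. In free energy (298 K, 1 atm, low modes treated after Grimme), the barrier from the isolated molecules lies 14.4 kcal/mol above its value in electronic energy. In the computed free energies, the step has a barrier of 17.5 kcal/mol in free energy above the separated molecules.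

Now the zero. I have two partners here, so I ask what else can stand beneath this one saddle point. Back in electronic energy, the same saddle point carries a barrier of 16.2 kcal/mol in electronic energy above the two partners' complex. The electronic barrier is 13.1 kcal/mol higher from the complex of the two partners than from the separated molecules. In free energy, I write down a barrier of 16.6 kcal/mol in free energy above the two partners' complex. The potential stands in for ωB97M-V/def2-TZVPD.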